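The two reactants are `C[C:3](N)=[O:8]` and `[CH3:4][C:2](=O)O`, and each carries a methyl group on a carbonyl carbon. In the amide, C3 bears a methyl group, an amino group and the doubly bonded oxygen O8. In the acid, C2 bears the methyl carbon C4, a hydroxyl group and a carbonyl oxygen of its own. The product `C[C:3]([CH3:4])(N)[O:8][C:2](=O)O` is a single molecule in which C3 has four single bonds: to two methyl groups, to the amino nitrogen and to O8, which in turn is bonded to C2.

Setting the two sides next to each other gives the list of changes. C3-C4 forms and C2-O8 forms, while C4-C2 breaks. C3-O8, drawn double in the amide, drops to a single bond. The four atoms C3, O8, C2 and C4 make up a ring of four at the transition state, so a methyl group is handed from one carbon to another while an oxygen takes its place on C2.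

The forecaster reasoned that a methyl group has no lone pair and no pi system to support a bridging position between two carbons. It reasoned that four atoms in such a ring could not reach good orbital overlap, so the barrier should be very high. The forecaster argued that the amino nitrogen pushes electron density onto O8 and that this should make O8 a competent nucleophile toward C2. It thought that the hydroxyl group on C2 would help that carbon to take up a further oxygen. The carbon-oxygen bond was therefore expected to be the cheap part, short at the saddle point. The breaking of the carbon-carbon bond was expected to be the costly part, with C4 remaining fairly close to C2.

What does the geometry of the four-membered ring look like? The calculation gives 2.28 Å for C3-C4 and 1.47 Å for C2-O8 and 2.04 Å for C4-C2 at the transition state. On the new bond to oxygen: the forecast of 1.65 Å for C2-O8 came out 0.18 Å too long. On the bond to the departing methyl group: the forecast of 2.08 Å for C4-C2 came out 0.04 Å too long, which counts as a hit.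

Distances between different pairs of elements are awkward to set against each other, and bond orders serve for that purpose; here bond orders are Wiberg bond orders in the IAO basis and charges are IAO charges, at B3LYP-D3(BJ)/def2-SVP on the data set's geometries. The calculation assigns a bond order of 0.75 for C2-O8 at the transition state and a bond order of 0.42 for C4-C2. Expressed as shares of the whole change, C2-O8 has made 68% of its change in bond order, and C4-C2 has made 57% of its change in bond order. On these two bonds: the blind forecast that C2-O8 would be further along than C4-C2 at the transition state has the numbers leaning in its favour: they put C2-O8 ahead, though not by enough on every measure for a firm call. The other new bond can be placed with respect to the carbon-oxygen bond: at the transition state, C3-C4 is less advanced than C2-O8. For the methyl carbon between its two partners the calculation gives a charge of -0.60 e on C4 at the transition state, next to a charge of 0.62 e on C2. As for the position of the saddle point between the two sides, the transition state is central.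

How high does this arrangement lie? A word on conventions comes before the answer: energies are given in electronic energy at B3LYP-D3/TZVP in the gas phase, unless something else is named, and a barrier is counted from the separate reactants, each as the data set optimised it on its own. The saddle point and the energies, at B3LYP-D3/TZVP, come from the RGD1 data set, which assigned the saddle point to this reaction with a trained classifier and reports no path followed from it at a DFT level; ours, on the data set's geometries, are the bond orders and charges, at B3LYP-D3(BJ)/def2-SVP. The calculation gives a 76.9 kcal/mol barrier in electronic energy at B3LYP-D3/TZVP in the gas phase (above the separate reactants, each as the data set optimised it on its own). On the height: the blind forecast of 68.0 kcal/mol for the barrier in electronic energy at B3LYP-D3/TZVP in the gas phase (above the separate reactants, each as the data set optimised it on its own) came out 8.9 kcal/mol too low. The comparison of the two sides comes out as a -4.4 kcal/mol reaction energy in electronic energy at B3LYP-D3/TZVP in the gas phase (between the molecules of the two sides, each as the data set optimised it on its own). For the way back, from the single product molecule to amide and acid, the calculation gives a reverse barrier of 81.3 kcal/mol in electronic energy at B3LYP-D3/TZVP in the gas phase (above the product as the data set optimised it on its own).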